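`O=C(C(F)(F)F)[C:4]#[N+:2][S-:1].CCN(C)[C:9]#[N:7]`

Reading the drawing, left side: a carbonyl carrying a trifluoromethyl group sits on C4 of `O=C(C(F)(F)F)[C:4]#[N+:2][S-:1]`, and an amino nitrogen carrying an ethyl and a methyl group sits on C9 of `CCN(C)[C:9]#[N:7]`. Right side: `CCN(C)[c:9]1[s:1][n:2][c:4](C(=O)C(F)(F)F)[n:7]1`. The step drawn here, read from left to right, is a 1,3-dipolar cycloaddition of a nitrile sulfide to a cyano group.

Note to self on the first molecule: it is an open chain ending in C4, N2 and S1, with C4-N2 drawn as a triple bond, a formal plus charge on N2 and a formal minus charge on S1. The second molecule has its triple bond between C9 and N7, and N7 is the terminal atom of the chain. The product is one neutral molecule with a five-membered ring made of S1, N2, C4, N7 and C9. Two bonds are new on the product side. C4-N7 forms between the carbon end of the first molecule and the nitrogen of the cyano group. S1-C9 forms between the sulfur end and the cyano carbon. C4-N2 and N7-C9 are drawn triple on the left and are no longer triple on the right. Both formal charges are gone on the product side. All substituents of the ring stand on its carbons, C4 and C9; S1, N2 and N7 bear none. No atom leaves: the product holds every atom of both reactants.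

In this class two molecules become one; everything here is at B3LYP-D3(BJ)/def2-SVP in the gas phase, the geometries and harmonic frequencies too; each reaction energy is the difference between the separate, relaxed molecules of the two sides: what the product side has, less what the reactant side has; 298.15 K, every species an ideal gas at 1 atm. This step has an electronic reaction energy of -64.1 kcal/mol; in free energy it stands at -45.5 kcal/mol: a correction of +18.6 kcal/mol. Two molecules end as one, so free motion has turned into vibration: the entropy term alone comes to +16.2 kcal/mol; the remaining +2.4 kcal/mol of the correction comes from zero-point energy and thermal enthalpy. Taking every class together, over 22,021 computed steps in which two molecules become one, none larger than 28 non-hydrogen atoms, the corrections have their median at +18.1 kcal/mol; +16.1 kcal/mol to +19.7 kcal/mol holds four in five; where no class is known, add 18.1 kcal/mol to the electronic reaction energy and keep a margin of 2.0 kcal/mol. That count is mostly of cycloadditions, though, and a whole class of any kind can lie outside its margin, often at about 15 kcal/mol. For the 61 steps counted in this class alone the correction has a median of +17.4 kcal/mol and spans +16.4 kcal/mol to +18.3 kcal/mol in four cases of five; this step's own correction lies over that range. On a further step of the class the estimate of the reaction energy in free energy is its electronic reaction energy plus 17.4 kcal/mol, give or take 1.0 kcal/mol, as far as that range reaches from the median; what the margin covers is the correction's spread, not the error of a reaction energy. This step by the coarser rule: -46.0 kcal/mol, against -45.5 kcal/mol from the calculation, a gap of 0.5 kcal/mol, inside that rule's margin of 2.0 kcal/mol. With the class's median instead, -64.1 kcal/mol plus 17.4 kcal/mol makes -46.7 kcal/mol, 1.2 kcal/mol away from the computed -45.5 kcal/mol, outside the class's margin of 1.0 kcal/mol; here the coarser rule comes nearer.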